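Take the two molecules as drawn and begin with the groups around the reacting atoms. On the left of the arrow you have `C[N-:3][N+:1]#[C:8]C(F)(F)F`. N3 carries a methyl group and the formal negative charge. N1 carries the formal positive charge and is joined to C8 by a triple bond, and C8 bears the trifluoromethyl group. The second molecule is `CC[C:6](C1CC1)=[O:9]`. Look at its carbonyl group: C6 is doubly bonded to O9, and the same C6 bears an ethyl group and a cyclopropyl group.

Now write the whole change on the board: `C[N-:3][N+:1]#[C:8]C(F)(F)F.CC[C:6](C1CC1)=[O:9]>>CC[C@@:6]1(C2CC2)[N:3](C)[N:1]=[C:8](C(F)(F)F)[O:9]1`. As drawn, from left to right, this step is a 1,3-dipolar cycloaddition of a nitrile imine to a carbonyl group. You can count the new bonds for yourself. Two bonds form, C8-O9 and N3-C6. O9-C6 drops to a single bond, and C8-N1 stands as a double bond on the product side. The product, `CC[C@:6]1(C2CC2)[O:9][C:8](C(F)(F)F)=[N:1][N:3]1C`, holds a five-membered ring. Walk round that ring and you meet C6, N3, N1, C8 and O9 in turn. O9 ends up between C6 and C8, and N3 ends up between C6 and N1. The methyl group stays on N3, the trifluoromethyl group stays on C8, and C6 keeps its ethyl and cyclopropyl groups. Count round C6 on the product side: ethyl, cyclopropyl, O9 and N3, four single bonds. The three-membered ring of the cyclopropyl group comes through the drawing unchanged.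

Before we walk along the path, here are two conventions for everything that comes: the level is B3LYP-D3(BJ)/def2-SVP in the gas phase, the energies are given in electronic energy and a barrier is counted from the complex of the two partners, unless something else is named. Note also that the bond orders are of Wiberg's kind, in the IAO basis. The path has a single stage.

Keep your eyes on C8 and O9, and on N3 and C6. In the calculation, the point at 2% of the stretch of the path in which the bonds change has an electronic energy at B3LYP-D3(BJ)/def2-SVP in the gas phase of 8.6 kcal/mol above the complex of the two partners, with 2.36 Å for C8-O9 (bond order 0.06), 2.61 Å for N3-C6 (0.06).

Where does the transition state lie? The transition state is reached at 33% of the stretch of the path in which the bonds change. How high is it? The computed climb comes out as a barrier of 13.8 kcal/mol at B3LYP-D3(BJ)/def2-SVP in the gas phase, in electronic energy, above the complex of the two partners, beside a barrier of 15.6 kcal/mol at ωB97M-V/def2-TZVP//B3LYP-D3(BJ)/def2-SVP in the gas phase, in electronic energy, above the complex of the two partners. Is this transition state early or late? Early or late is judged here by the bond orders: on average the two forming bonds have come 26% of their way at the transition state (early under 40%, late over 60%), which makes it early; the place on the way, in per cent of the stretch, is a second measure.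

Now go back to the two new bonds, C8-O9 and N3-C6. Along the computed path, the point at 50% of the stretch of the path in which the bonds change has an electronic energy at B3LYP-D3(BJ)/def2-SVP in the gas phase of 8.4 kcal/mol above the complex of the two partners, with 1.64 Å for C8-O9 (bond order 0.67), 2.21 Å for N3-C6 (0.38). The path goes on beyond the point at 50% of that stretch: the energy there is still 47.5 kcal/mol above the minimum at the product end of the path. The calculation finds a -39.1 kcal/mol reaction energy at B3LYP-D3(BJ)/def2-SVP in the gas phase, in electronic energy, between the minima at the two ends of the path.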